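`O[CH:2]=[O:4].C=[C:3]=[C:5](C)C`

Study notes, structures first. In one partner, C2 carries a hydroxyl group and a hydrogen and is double-bonded to O4, so this carbon has two oxygens on it. The other partner is a cumulated chain: a methylene end, then C3 in the middle with no hydrogen of its own, then C5 with two methyl groups on it. C3 is double-bonded on both sides. That partner holds only carbon and hydrogen.

As drawn, the whole step is `O[CH:2]=[O:4].C=[C:3]=[C:5](C)C>>C=[C:3]1[CH:2](O)[O:4][C:5]1(C)C`.

Now the bookkeeping. C3-C2 forms and C5-O4 forms, so there are two new single bonds. C5-C3 drops to a single bond, and C2-O4 drops to a single bond. The methylene end stays on C3, now outside the ring. The drawn product has a four-membered ring with one oxygen in it. In that ring C2 keeps its hydroxyl group and C5 keeps both methyl groups.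

What would someone with only the drawing expect? The forecaster reasoned that C2 should be the electrophilic carbon and O4 the negative end. It reasoned that C3 would attack an electrophile and place the positive charge on C5, a tertiary centre. The forecaster concluded that C3 should reach toward C2 first. It pictured an arrangement with an alkoxide on O4 and a tertiary cation on C5. The oxygen would then swing onto C5 to close the ring. The forecaster expected C5-O4 to form late, so the path would run in two stages through its single saddle. It reasoned that the barrier would be high because a carbon-carbon pi bond and a carbonyl pi bond should both be disrupted. The forecaster judged that the transition state would sit midway between the two ends of the step.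

Now the calculation. Energies are given in electronic energy at B3LYP-D3(BJ)/def2-SVP in the gas phase, unless something else is named, and a barrier is counted from the complex of the two partners. By bond order is meant the Wiberg bond order in the IAO basis.

The two contacts to watch all along the path are C3-C2 and C5-O4, each given as a length and a bond order. The opening look comes near the start of the stretch. 4% into the stretch of the path in which the bonds change, the electronic energy at B3LYP-D3(BJ)/def2-SVP in the gas phase stands at 21.2 kcal/mol above the complex of the two partners; C3-C2 is 2.27 Å long (bond order 0.10), C5-O4 is 2.66 Å long (0.03).

Next stop is the saddle itself. Where does the transition state lie on this stretch? The transition state comes at 50% of the stretch of the path in which the bonds change. The blind forecast that the transition state would be central holds: judged by how far the bond changes have come, the transition state is central.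

How high is that point? The calculation gives a 52.0 kcal/mol barrier in electronic energy above the complex of the two partners at B3LYP-D3(BJ)/def2-SVP in the gas phase. Beside it stands a 53.1 kcal/mol barrier in electronic energy above the complex of the two partners at ωB97M-V/def2-TZVP//B3LYP-D3(BJ)/def2-SVP in the gas phase. For the height itself, the blind forecast of 35.0 kcal/mol for the barrier in electronic energy above the complex of the two partners at B3LYP-D3(BJ)/def2-SVP in the gas phase came out 17.0 kcal/mol too low.

Now the two new bonds, taken one at a time. Which of them reaches the midpoint of its change sooner? C3-C2 reaches half of its change at 37% of the stretch of the path in which the bonds change, and C5-O4 reaches half of its change at 61% of that stretch. C3-C2 is further along than C5-O4 at the transition state. On the sequence, the blind forecast that C3-C2 would change before C5-O4 along the path holds: along the path C5-O4 lags behind C3-C2.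

One more question on the whole path: how many stages? The forecast that the path would run in two stages does not hold: the path runs in one stage.

Past the top, the same two bonds are worth a look once more. 76% into the stretch of the path in which the bonds change, the electronic energy at B3LYP-D3(BJ)/def2-SVP in the gas phase stands at 37.2 kcal/mol above the complex of the two partners; C3-C2 is 1.52 Å long (bond order 0.94), C5-O4 is 2.02 Å long (0.63).

The point at 76% of that stretch is not the path's end: its energy stands 36.1 kcal/mol above the minimum at the product end of the path. Over the whole step, the calculation has a 1.1 kcal/mol reaction energy in electronic energy between the minima at the two ends of the path at B3LYP-D3(BJ)/def2-SVP in the gas phase. For steps much like this one the more reliable ωB97M-V/def2-TZVP puts the reaction energy about 6 kcal/mol lower than B3LYP-D3(BJ)/def2-SVP does, which would make it about -5 kcal/mol for this step. In electronic energy the step is therefore downhill, not uphill.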